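Drawn with its labels, the step is `C[C:2]#[N+:9][N-:1]/[C:8](C)=[C:7](/[N+](=O)[O-])[CH3:6]>>C/[CH:2]=[N:9]/[N:1]=[C:8](/C)[C:7]([N+](=O)[O-])=[CH2:6]`. On the left, C2 carries a methyl group and a triple bond to N9. N9 bears the positive charge, and its neighbour N1 bears the negative charge. N1 is attached to C8, which carries a methyl group of its own and a double bond to C7. C7 holds the nitro group and C6, the carbon of a third methyl group, and H6 is one of the hydrogens on C6.

What must change between the two sides? H6-C6 breaks and H6-C2 forms. C6-C7 rises to a double bond, C7-C8 drops to a single bond and C8-N1 rises to a double bond. N9-C2, drawn triple on the left, stands double on the right.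

The step drawn here, read from left to right, is a [1,6] shift of hydrogen from a methyl group, cis to the dipole on the far carbon of the vinyl group, to the nitrile carbon of an N-vinyl nitrile imine, giving an azine. This shift is one of two rival steps of this nitrile imine, and this calculation does not show it to beat the other, ring closure to a 4H-pyrazole.

How high is the barrier of this step, where does the product end lie against the reactant end, and how far do these numbers differ from level to level?

The saddle point and the minima on both sides were optimised at B3LYP-D3(BJ)/def2-SVP, and every other level here is a single point on those structures. Unless something else is named, an energy here is an electronic energy at B3LYP-D3(BJ)/def2-SVP in the gas phase and a barrier is counted from the minimum at the reactant end of the path. For H6 on its way from C6 to C2, the calculation finds a barrier that comes to 21.3 kcal/mol above the minimum at the reactant end of the path, in electronic energy at B3LYP-D3(BJ)/def2-SVP in the gas phase. The path ends with a -15.5 kcal/mol reaction energy between the minima at the two ends of the path, in electronic energy at B3LYP-D3(BJ)/def2-SVP in the gas phase.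

What does PBE0-D3(BJ)/def2-SVP give on these structures? On those geometries the calculation yields a barrier that comes to 20.7 kcal/mol above the minimum at the reactant end of the path, in electronic energy at PBE0-D3(BJ)/def2-SVP//B3LYP-D3(BJ)/def2-SVP in the gas phase. Between the two ends stands a -13.9 kcal/mol reaction energy between the minima at the two ends of the path, in electronic energy at PBE0-D3(BJ)/def2-SVP//B3LYP-D3(BJ)/def2-SVP in the gas phase. With B3LYP-D3(BJ)/def2-SVP as the reference, PBE0-D3(BJ)/def2-SVP//B3LYP-D3(BJ)/def2-SVP moves the barrier, counted from the minimum at the reactant end of the path, by no more than 0.6 kcal/mol, in electronic energy in the gas phase: the two values count as about the same.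

Which values belong to ωB97X-D/def2-SVP? Here the saddle point carries a barrier that comes to 23.2 kcal/mol above the minimum at the reactant end of the path, in electronic energy at ωB97X-D/def2-SVP//B3LYP-D3(BJ)/def2-SVP in the gas phase. The two ends are separated by a -17.8 kcal/mol reaction energy between the minima at the two ends of the path, in electronic energy at ωB97X-D/def2-SVP//B3LYP-D3(BJ)/def2-SVP in the gas phase. With B3LYP-D3(BJ)/def2-SVP as the reference, ωB97X-D/def2-SVP//B3LYP-D3(BJ)/def2-SVP gives a barrier, counted from the minimum at the reactant end of the path, that is 1.9 kcal/mol higher, in electronic energy in the gas phase.

Which numbers come from ωB97M-V/def2-TZVP, the one level here on a different basis set? On the same geometries the calculation yields a barrier that comes to 24.3 kcal/mol above the minimum at the reactant end of the path, in electronic energy at ωB97M-V/def2-TZVP//B3LYP-D3(BJ)/def2-SVP in the gas phase. The path ends with a -23.4 kcal/mol reaction energy between the minima at the two ends of the path, in electronic energy at ωB97M-V/def2-TZVP//B3LYP-D3(BJ)/def2-SVP in the gas phase. With B3LYP-D3(BJ)/def2-SVP as the reference, ωB97M-V/def2-TZVP//B3LYP-D3(BJ)/def2-SVP gives a barrier, counted from the minimum at the reactant end of the path, that is 3.0 kcal/mol higher, in electronic energy in the gas phase.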